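Take the drawing as it stands: `C[C:8](=[O:2])/[CH:7]=[CH:1]/Cl.C/[CH:6]=[CH:4]\c1cc(F)cc(F)c1>>C[C:8]1=[CH:7][C@H:1](Cl)[C@@H:6](C)[C@@H:4](c2cc(F)cc(F)c2)[O:2]1`. In the molecule with the chlorine, C1 carries that chlorine and sits next to C7, and C8 carries a methyl group and the carbonyl oxygen O2. In the other molecule, C6 carries a methyl group and C4 carries a phenyl ring with two fluorine atoms. Those are the ends I look at: C1 has to meet C6, and O2 has to meet C4.

As drawn, from left to right, this step is a hetero-Diels-Alder reaction of a heterodiene with an alkene.

Two bonds form, C1-C6 and O2-C4, and the product is a six-membered ring of O2, C8, C7, C1, C6 and C4. In that ring C7-C8 rises to a double bond, C1-C7 drops to a single bond, C8-O2 drops to a single bond and C6-C4 drops to a single bond. The chlorine, both methyl groups and the fluorinated ring stay where they were. The transition state is exo, and its reacting atoms form a ring of six atoms.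

The saddle point and the minima on both sides were optimised at B3LYP-D3(BJ)/def2-SVP, and every other level here is a single point on those structures. Anyone planning this reaction meets a barrier as a number from some level. How much does that number differ from level to level? Which way does each shift go? And how high is the barrier at each level?

Before any number: unless the sentence names something else, read every energy as electronic energy at B3LYP-D3(BJ)/def2-SVP in the gas phase and every barrier as measured from the separated molecules.

The first change is to the basis set, and going from B3LYP-D3(BJ)/def2-SVP to B3LYP-D3(BJ)/6-31G(d)//B3LYP-D3(BJ)/def2-SVP, in electronic energy in the gas phase, moves the barrier, counted from the separated molecules, by 0.2 kcal/mol: the two values count as about the same. Next comes a different functional at the original basis set, and going from B3LYP-D3(BJ)/def2-SVP to PBE0-D3(BJ)/def2-SVP//B3LYP-D3(BJ)/def2-SVP, in electronic energy in the gas phase, lowers the barrier, counted from the separated molecules, by 1.2 kcal/mol. The next single point changes the basis set as well, and going from B3LYP-D3(BJ)/def2-SVP to PBE0-D3(BJ)/def2-TZVP//B3LYP-D3(BJ)/def2-SVP, in electronic energy in the gas phase, raises the barrier, counted from the separated molecules, by 2.2 kcal/mol. Two single points remain. In the first of them, going from B3LYP-D3(BJ)/def2-SVP to ωB97X-D/6-311+G(d,p)//B3LYP-D3(BJ)/def2-SVP, in electronic energy in the gas phase, raises the barrier, counted from the separated molecules, by 7.1 kcal/mol. In the second, going from B3LYP-D3(BJ)/def2-SVP to ωB97X-D/def2-SVP//B3LYP-D3(BJ)/def2-SVP, in electronic energy in the gas phase, raises the barrier, counted from the separated molecules, by 5.4 kcal/mol.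

Now the barriers themselves, in the same order, starting from the geometry's own level: one set of structures, the saddle point and the minima on both sides as optimised at B3LYP-D3(BJ)/def2-SVP, gives a barrier in electronic energy above the separated molecules in the gas phase of 20.3 kcal/mol at B3LYP-D3(BJ)/def2-SVP, 20.1 kcal/mol at B3LYP-D3(BJ)/6-31G(d), 19.1 kcal/mol at PBE0-D3(BJ)/def2-SVP, 22.5 kcal/mol at PBE0-D3(BJ)/def2-TZVP, 27.4 kcal/mol at ωB97X-D/6-311+G(d,p) and 25.7 kcal/mol at ωB97X-D/def2-SVP.

Closing the ring carries a reaction energy that comes to -33.2 kcal/mol in electronic energy between the separate, relaxed molecules of the two sides at B3LYP-D3(BJ)/def2-SVP in the gas phase. In the same order of levels, next comes a reaction energy that comes to -33.1 kcal/mol in electronic energy between the separate, relaxed molecules of the two sides at B3LYP-D3(BJ)/6-31G(d)//B3LYP-D3(BJ)/def2-SVP in the gas phase. Then the calculation has a reaction energy that comes to -41.5 kcal/mol in electronic energy between the separate, relaxed molecules of the two sides at PBE0-D3(BJ)/def2-SVP//B3LYP-D3(BJ)/def2-SVP in the gas phase, and beside it a reaction energy that comes to -35.5 kcal/mol in electronic energy between the separate, relaxed molecules of the two sides at PBE0-D3(BJ)/def2-TZVP//B3LYP-D3(BJ)/def2-SVP in the gas phase. The last two entries are a reaction energy that comes to -33.6 kcal/mol in electronic energy between the separate, relaxed molecules of the two sides at ωB97X-D/6-311+G(d,p)//B3LYP-D3(BJ)/def2-SVP in the gas phase and a reaction energy that comes to -38.3 kcal/mol in electronic energy between the separate, relaxed molecules of the two sides at ωB97X-D/def2-SVP//B3LYP-D3(BJ)/def2-SVP in the gas phase.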